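`c1ccc([C:2]#[N+:1][CH2-:4])cc1.CCOC[C:7]#[CH:9]`

A phenyl ring sits on C2 of the ylide and an ethoxymethyl group on C7 of the alkyne: `c1ccc([C:2]#[N+:1][CH2-:4])cc1.CCOC[C:7]#[CH:9]>>CCOC[C:7]1=[CH:9][C:2](c2ccccc2)=[N:1][CH2:4]1`.

As drawn, from left to right, this step is a 1,3-dipolar cycloaddition of a nitrile ylide to an alkyne.

The ylide `c1ccc([C:2]#[N+:1][CH2-:4])cc1` is a chain of three heavy atoms. C2 is joined to N1 by a triple bond, and N1, with a formal positive charge, is joined by a single bond to C4, which has two hydrogens and a formal negative charge. The alkyne `CCOC[C:7]#[CH:9]` has its triple bond between C7 and C9; C9 is the terminal carbon and has one hydrogen, and C7 is the internal one.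

Two bonds form on the way to `CCOC[C:7]1=[CH:9][C:2](c2ccccc2)=[N:1][CH2:4]1`. C2-C9 forms between the phenyl-bearing carbon of the ylide and the terminal carbon of the alkyne. C4-C7 forms between the methylene end of the ylide and the alkyne carbon that has the ether side chain. These new bonds close a five-membered ring of one nitrogen and four carbons, in the sequence N1, C2, C9, C7, C4. C9-C7, a triple bond in the alkyne, is a double bond in this ring, and the carbon-nitrogen triple bond of the ylide is a carbon-nitrogen double bond. The drawn product carries no formal charges, and C4 is a ring methylene between N1 and C7.

As its zero a barrier has the separated molecules; all barriers rest on electronic energies from B3LYP-D3(BJ)/def2-SVP; every structure stays as optimised in the gas phase; a solvent model changes the energy alone. For this step the calculation gives a barrier of 5.1 kcal/mol in the gas phase and of 6.1 kcal/mol in a conductor-like polarizable continuum model of acetonitrile: the change of medium shifts the barrier by +1.0 kcal/mol. With 305 steps of this class counted, a median shift of +1.8 kcal/mol is found, and a span of +1.1 kcal/mol to +2.6 kcal/mol for eight of ten; this step, itself counted, lies below that span. Should a further step of the class come up, the barrier in the conductor-like model of acetonitrile is estimated as the one in the gas phase plus 1.8 kcal/mol; the margin on that is 0.8 kcal/mol, the farthest that the span runs from its median; no error of a continuum model is in that margin, only the spread of the shift. On the present step 5.1 kcal/mol plus 1.8 kcal/mol comes out at 6.9 kcal/mol, beside 6.1 kcal/mol computed in the conductor-like model of acetonitrile; the gap, 0.8 kcal/mol, lies inside the margin; had nothing been added, 1.0 kcal/mol would lie between the two; the margin goes by the span's longer side, so a step past the end that lies nearer the median may still be inside it.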